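`CC(C)([N+](=O)[O-])[C:1]#[CH:7].C[S:4][OH:6]`

At C1, the inner carbon of the triple bond, sits a carbon that bears two methyl groups and a nitro group; C7, the outer end, bears a hydrogen of its own. S4 carries a methyl group and O6, and O6 carries H6. The step as drawn is `CC(C)([N+](=O)[O-])[C:1]#[CH:7].C[S:4][OH:6]>>CC(C)([N+](=O)[O-])/[CH:1]=[CH:7]/[S@@:4](C)=[O:6]`. As drawn, from left to right, this step is a syn addition of a sulfenic acid to an alkyne over five centres, giving the vinyl sulfoxide.

What stands on each side? On the left stand two molecules, the alkyne `C#CC(C)(C)[N+](=O)[O-]` and the sulfenic acid `CSO`. On the right stands one, the vinyl sulfoxide `C[S@@](=O)/C=C/C(C)(C)[N+](=O)[O-]`, which holds every atom of both.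

Which bonds are new and which are gone? Two bonds form, C1-H6 and C7-S4. One breaks, O6-H6. H6 passes from O6 to C1.

What becomes of the bonds that link the same atoms on both sides? C1-C7 is a triple bond in the alkyne and is drawn as a double bond in the product. The sulfur-oxygen bond is single in the acid and is drawn double in the sulfoxide.

How is the product drawn in space? S4 and the carbon with the nitro group lie on opposite sides of the C1-C7 double bond. H6 and S4 lie on the same side. S4 is drawn as a stereocentre with one defined configuration.

The comparison is of electronic energies in the gas phase; both levels are run on one set of geometries, from B3LYP-D3(BJ)/def2-SVP; by reaction energy is meant the difference between the separate, relaxed molecules of the two sides. At M06-2X/def2-TZVP this step's reaction energy is -31.1 kcal/mol; at ωB97M-V/def2-TZVP it is -33.9 kcal/mol: the reaction energy shifts by -2.8 kcal/mol. Among the 289 steps counted for this class, the median shift is -2.9 kcal/mol and eight of ten fall between -3.4 kcal/mol and -2.6 kcal/mol; among those counted, this step lies inside that span. As to a further step of the class, the reaction energy at ωB97M-V/def2-TZVP is estimated as the one at M06-2X/def2-TZVP less 2.9 kcal/mol, allowing 0.5 kcal/mol (how far the span above reaches from its median); such a margin covers the move from one level to the other and says nothing of the error left at the second. On this step: -31.1 kcal/mol less 2.9 kcal/mol gives -34.0 kcal/mol, where ωB97M-V/def2-TZVP gives -33.9 kcal/mol, 0.1 kcal/mol away, inside the margin.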